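Start with the bonds that change: in `c1cc([N+:8](=[CH2:3])[CH-:10][C:6]2=[C:2]([CH3:4])CCC2)co1>>c1cc([N:8]([CH3:3])/[CH:10]=[C:6]2/CCC[C:2]2=[CH2:4])co1`, H4-C3 forms and H4-C4 breaks. The step drawn here, read from left to right, is a [1,6] shift of hydrogen from a methyl group, cis to the dipole on the far carbon of the vinyl group, to the methylene end of a vinyl azomethine ylide, giving an N-methyl-1-aminodiene.

As a synthetic chemist, I read the drawing through from one end to the other. The reactant holds a five-membered carbon ring and a furan ring. H4 starts on C4, the methyl carbon attached to C2 of the carbocycle. C2 is doubly bonded to C6, C6 carries C10, and C10 is joined to N8. N8 bears the furan ring and is doubly bonded to C3. The formal plus charge stands on N8 and the formal minus charge on C10. The hydrogen has to get from C4 across to C3, at the far end of that chain.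

The skeleton has to reorganise as well. In the drawn product, C4-C2 rises to a double bond and C6-C10 rises to a double bond, while C2-C6 drops to a single bond and N8-C3 drops to a single bond. C3 ends up as a methyl group on N8, and C4 as a methylene group on C2.

That leaves plain questions. How far has the hydrogen travelled at the saddle point? Is one of its two bonds further along than the other? What happens in the skeleton meanwhile? Does H4 carry charge with it? How high is the climb, and where does the step end?

Charges are IAO charges and bond orders are Wiberg bond orders in the IAO basis, at B3LYP-D3(BJ)/def2-SVP. The optimised saddle point has lengths of 1.54 Å for H4-C3 and 1.27 Å for H4-C4 at the transition state. The hydrogen starts with an H4-C4 distance of 1.11 Å at the reactant end of the path and finishes with an H4-C3 distance of 1.09 Å at the product end of the path. In bond orders, the saddle point has an H4-C3 bond order of 0.34 at the transition state and an H4-C4 bond order of 0.60. H4-C3 has covered 32% of the way to its product bond order, and H4-C4 has covered 34% of the way to its product bond order. At the transition state, H4-C4 and H4-C3 are about equally far along. In the skeleton, the structure has a C4-C2 bond order of 1.26 at the transition state and a C6-C10 bond order of 1.39. The two remaining bonds show a C2-C6 bond order of 1.42 and an N8-C3 bond order of 1.19. The saddle point is early, and along the path the bonds change in one stage.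

Now the charge on the moving atom. The calculation has H4 with a charge of 0.13 e at the reactant end of the path and H4 with a charge of 0.14 e at the transition state.

That leaves the cost. For the energies, unless the sentence names something else, read every energy as free energy (low modes after Grimme, 1 atm) at B3LYP-D3(BJ)/def2-TZVP on geometries from B3LYP-D3(BJ)/def2-SVP in the gas phase and every barrier as measured from the minimum at the reactant end of the path. The climb to the saddle point comes out as a barrier of 4.9 kcal/mol at B3LYP-D3(BJ)/def2-TZVP//B3LYP-D3(BJ)/def2-SVP in the gas phase, in free energy (low modes after Grimme, 1 atm), above the minimum at the reactant end of the path. The step ends with a -24.0 kcal/mol reaction energy at B3LYP-D3(BJ)/def2-TZVP//B3LYP-D3(BJ)/def2-SVP in the gas phase, in free energy (low modes after Grimme, 1 atm), between the minima at the two ends of the path.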